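`COc1ccc([C:4](=[CH2:8])[CH2:6][O:2][C:3](OC)=[S:5])cc1`

Six atoms make up the ring in which the bonds change: O2, C3, S5, C8, C4 and C6. They belong to this step: `COc1ccc([C:4](=[CH2:8])[CH2:6][O:2][C:3](OC)=[S:5])cc1>>COc1ccc([C:4]([CH2:8][S:5][C:3](OC)=[O:2])=[CH2:6])cc1`. On the left side, C6 carries O2, O2 is joined to C3, C3 is double-bonded to S5, and C4 is joined to C6 and double-bonded to C8. C4 also carries a benzene ring with a methoxy group, and C3 carries a methoxy group of its own. On the right side, S5 and C8 are bonded, while O2 and C6 are apart. The S5-C8 bond forms and the O2-C6 bond breaks. C3-O2 rises to a double bond, S5-C3 drops to a single bond, C6-C4 rises to a double bond, and C4-C8 drops to a single bond. At the saddle point the six atoms lie roughly as in the chair form of cyclohexane, not as in its boat form.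

As drawn, from left to right, this step is a concerted [3,3] rearrangement of an O-allylic thiono compound to the S-allylic thiolo compound.

A sceptic stops here, since the drawing names the bonds and holds no energy. What has to be known? How high does the saddle point stand above the starting structure, counted from what, and by which method? Does that figure stay put when the method changes and the geometries do not? And where does the path end relative to its start?

Ahead of any figure come the terms of the count: what follows is electronic energy at ωB97M-V/def2-TZVP on geometries from B3LYP-D3(BJ)/def2-SVP in the gas phase wherever nothing else is named, with each barrier counted from the reactant at its lowest located minimum. The climb to the saddle point comes out as a barrier of 30.9 kcal/mol in electronic energy above the reactant at its lowest located minimum at ωB97M-V/def2-TZVP//B3LYP-D3(BJ)/def2-SVP in the gas phase.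

Is that one number the barrier? The test is to keep the structures fixed and change only the method behind the energy. On the geometries optimised at B3LYP-D3(BJ)/def2-SVP, the saddle point's and those of the minima on both sides, the barrier in electronic energy above the reactant at its lowest located minimum in the gas phase comes to 25.8 kcal/mol at B3LYP-D3(BJ)/def2-SVP, 24.4 kcal/mol at B3LYP-D3(BJ)/6-31G(d), 28.3 kcal/mol at PBE0-D3(BJ)/def2-TZVP, 32.6 kcal/mol at ωB97X-D/def2-SVP and 30.9 kcal/mol at ωB97M-V/def2-TZVP.

Each of those figures can then be set against the level that produced the geometries. For the first comparison, in electronic energy in the gas phase, the change from B3LYP-D3(BJ)/def2-SVP to B3LYP-D3(BJ)/6-31G(d)//B3LYP-D3(BJ)/def2-SVP lowers the barrier, counted from the reactant at its lowest located minimum, by 1.4 kcal/mol. Next, in electronic energy in the gas phase, the change from B3LYP-D3(BJ)/def2-SVP to PBE0-D3(BJ)/def2-TZVP//B3LYP-D3(BJ)/def2-SVP raises the barrier, counted from the reactant at its lowest located minimum, by 2.5 kcal/mol. Last, in electronic energy in the gas phase, the change from B3LYP-D3(BJ)/def2-SVP to ωB97X-D/def2-SVP//B3LYP-D3(BJ)/def2-SVP raises the barrier, counted from the reactant at its lowest located minimum, by 6.8 kcal/mol.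

One question remains: where does the step lead? The step has a reaction energy in electronic energy between the minima at the two ends of the path at B3LYP-D3(BJ)/def2-SVP in the gas phase that comes to -12.5 kcal/mol. The path ends with a reaction energy in electronic energy between the minima at the two ends of the path at ωB97M-V/def2-TZVP//B3LYP-D3(BJ)/def2-SVP in the gas phase that comes to -14.5 kcal/mol.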